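Start with the groups on and next to the reacting atoms in `C[CH2:6][C@@H:9](CC(F)(F)F)[N+:8](C)(C)[O-:4]>>C/[CH:6]=[CH:9]/CC(F)(F)F.C[N:8](C)[OH:4]`. The step drawn here, read from left to right, is a Cope elimination. What do you have on the left? An amine oxide: N8 carries a formal positive charge, two methyl groups and O4, and O4 carries the formal negative charge. N8 is bonded to C9, which also bears a hydrogen and a trifluoroethyl group. Its neighbour C6 bears a methyl group and two hydrogens, one of them named H6. Which bonds change? The H6-C6 bond breaks and the new H6-O4 bond forms, with O4 taking that hydrogen from C6. The C9-N8 bond breaks in the same step. Where does that leave the two carbons? C6-C9 rises to a double bond in an alkene, where C6 bears the methyl group and one hydrogen, and C9 bears the trifluoroethyl group and one hydrogen. The second product is the hydroxylamine `C[N:8](C)[OH:4]`, with a neutral N8 and with the former H6 now on O4.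

Counted from the reactant at its lowest located minimum: electronic energies, gas phase, geometries from B3LYP-D3(BJ)/def2-SVP throughout. This step's barrier reads 17.3 kcal/mol at B3LYP-D3(BJ)/def2-SVP and 19.7 kcal/mol at B3LYP-D3(BJ)/def2-TZVP, a move by +2.4 kcal/mol. In its class the 81 steps computed alike have a median move of +2.8 kcal/mol; eight of ten of those steps lie between +1.5 kcal/mol and +3.7 kcal/mol: this step lies inside that span. What carries over to a next step computed alike is the barrier at B3LYP-D3(BJ)/def2-SVP plus the class's median, with an allowance of 1.3 kcal/mol, as an estimate of the barrier at B3LYP-D3(BJ)/def2-TZVP: eight of ten or more of the steps counted came within the allowance. The bare distance between this step's two barriers is 2.4 kcal/mol; counting the median in, the sum is 20.1 kcal/mol, the distance 0.4 kcal/mol: within the allowance. This step belongs to the 81 steps counted. On the same geometries the more reliable ωB97M-V/def2-TZVP gives this step a barrier of 26.7 kcal/mol.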